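In `C=[C:7]([O:2]O)[O:3][C:6](C)=O` the carbon C7 carries a terminal methylene group, a hydroperoxy group attached through O2, and an acetoxy group attached through O3. The carbonyl carbon of that acetyl unit is C6, which also bears a methyl group and its own doubly bonded oxygen. O2 and C6 are thus separated only by C7 and O3, and the four atoms can be traced as a chain O2, C7, O3, C6.

The products are `C[C:6](=O)[O:2]O` and `C=[C:7]=[O:3]`. Reading them against the starting structure, the acetyl group has passed from O3 to O2. C6-O2 forms. C6-O3 breaks, and C7-O2 breaks as well. C7-O3 rises to a double bond, which leaves the methylene carbon, C7 and O3 as a cumulated unit. At the saddle point the reacting atoms form a ring of four atoms. The whole step reads `C=[C:7]([O:2]O)[O:3][C:6](C)=O>>C[C:6](=O)[O:2]O.C=[C:7]=[O:3]`.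

The structures show what has to change; they give no energy. How high is the barrier of this acyl transfer, and how does its value depend on the level chosen for the energy? The saddle point and the minima on both sides were optimised once, and every other level enters as a single point on those geometries. For all that follows, the level is B3LYP-D3(BJ)/def2-SVP in the gas phase and the energies are given in electronic energy, unless something else is named; a barrier is counted from the minimum at the reactant end of the path.

The shifts are taken in turn, starting with the level that keeps the basis set of the optimisation. Set against B3LYP-D3(BJ)/def2-SVP, B3LYP/def2-SVP//B3LYP-D3(BJ)/def2-SVP moves the barrier, counted from the minimum at the reactant end of the path, by 0.7 kcal/mol, which counts as about the same, both in electronic energy in the gas phase. Next in the sequence, set against B3LYP-D3(BJ)/def2-SVP, M06-2X/def2-TZVP//B3LYP-D3(BJ)/def2-SVP raises the barrier, counted from the minimum at the reactant end of the path, by 4.7 kcal/mol, both in electronic energy in the gas phase. For the remaining level, set against B3LYP-D3(BJ)/def2-SVP, ωB97M-V/def2-TZVP//B3LYP-D3(BJ)/def2-SVP raises the barrier, counted from the minimum at the reactant end of the path, by 1.3 kcal/mol, both in electronic energy in the gas phase.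

The barriers themselves come in the same order. At the level of the optimisation the calculation gives a 40.0 kcal/mol barrier in electronic energy above the minimum at the reactant end of the path at B3LYP-D3(BJ)/def2-SVP in the gas phase. The first single point yields a 40.7 kcal/mol barrier in electronic energy above the minimum at the reactant end of the path at B3LYP/def2-SVP//B3LYP-D3(BJ)/def2-SVP in the gas phase. The second comes out as a 44.6 kcal/mol barrier in electronic energy above the minimum at the reactant end of the path at M06-2X/def2-TZVP//B3LYP-D3(BJ)/def2-SVP in the gas phase. The third amounts to a 41.3 kcal/mol barrier in electronic energy above the minimum at the reactant end of the path at ωB97M-V/def2-TZVP//B3LYP-D3(BJ)/def2-SVP in the gas phase.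

What is the energy balance between the two ends of the path? The optimisation level returns a reaction energy of 4.2 kcal/mol in electronic energy between the minima at the two ends of the path at B3LYP-D3(BJ)/def2-SVP in the gas phase. Beside it stands a reaction energy of 3.2 kcal/mol in electronic energy between the minima at the two ends of the path at B3LYP/def2-SVP//B3LYP-D3(BJ)/def2-SVP in the gas phase. Then comes a reaction energy of 6.0 kcal/mol in electronic energy between the minima at the two ends of the path at M06-2X/def2-TZVP//B3LYP-D3(BJ)/def2-SVP in the gas phase. The series closes with a reaction energy of 4.0 kcal/mol in electronic energy between the minima at the two ends of the path at ωB97M-V/def2-TZVP//B3LYP-D3(BJ)/def2-SVP in the gas phase.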